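Notes to self, two drawings side by side: `O[C:7](O)=[CH2:8].O=[C:9](O)[CH3:3]>>O=[C:9](O)[CH2:8][C:7](O)(O)[CH3:3]` and `CC1(N)N[C:1](C)(C)[C:4]1=O.[CH4:10]>>CC(N)(N[CH:1](C)C)[C:4](=O)[CH3:10]`. How do the barrier for acetic acid adding across the alkene with two hydroxyl groups on one carbon and the barrier for methane opening the four-membered ring ketone stand to each other, in electronic energy and then in free energy?

The first reaction, then. One partner is `O[C:7](O)=[CH2:8]`, a two-carbon alkene. C7 carries both hydroxyl groups, and C8 is the methylene end of the double bond. The other partner is `O=[C:9](O)[CH3:3]`, acetic acid. C3 is its methyl carbon, C9 is its carboxyl carbon, and C3-C9 is the one carbon-carbon bond in the molecule. Reading across the arrow, C3-C9 breaks. The methyl carbon ends up on the diol carbon: C7-C3 forms. The carboxyl carbon ends up on the methylene carbon: C8-C9 forms. C7-C8 drops to a single bond. What stands at the end is `O=[C:9](O)[CH2:8][C:7](O)(O)[CH3:3]`, an open chain of four carbons. C3 is the methyl end, C7 bears the two hydroxyl groups, C8 is now a methylene between two carbons, and C9 is still a carboxyl carbon with its oxygens in place. The alkene is gone. In the optimised saddle point the reacting atoms form a ring of four atoms: C3, C7, C8 and C9.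

Now the second reaction. One partner is `CC1(N)N[C:1](C)(C)[C:4]1=O`, a ketone in a four-membered ring. The ring holds the carbonyl carbon C4, the carbon C1 with its two methyl groups, the ring nitrogen, and a carbon bearing one methyl group and one amino group. The other partner is `[CH4:10]`, methane, with C10 as its carbon and H10 as the hydrogen that changes place. Reading across the arrow again, C1-C4 breaks and C10-H10 breaks. C1-H10 forms and C10-C4 forms. The end of it is `CC(N)(N[CH:1](C)C)[C:4](=O)[CH3:10]`, and the ring has opened to a chain. C4 is still a carbonyl carbon, now bonded to C10 as a methyl group. C1 holds the former H10 beside its two methyl groups, which makes an isopropyl group on the nitrogen. The carbon with the amino group stands between that nitrogen and C4. In the saddle point of this reaction as well, the reacting atoms form a ring of four atoms: C1, C4, C10 and H10.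

Side by side, the drawings share one shape of change: in each, a bond in one partner is cut and its two ends land on two neighbouring atoms of the other partner. They part at those neighbouring atoms. In the first reaction the two atoms stay bonded and a double bond turns into a single one. In the second reaction the two atoms come apart and a ring is lost. The first reaction holds carbon and oxygen as its heavy atoms; the second reaction has nitrogen as well. Each drawing keeps a carbonyl group from start to end, on the acid carbon in one and on the ketone carbon in the other. Much else differs between the two molecules besides.

Now the hydrogens in the drawings. H10 moves from C10 to C1 in the methane reaction. Every labelled atom of the acetic acid reaction is a carbon. Noted for the pair: one or more of the bonds that form or break in the second reaction end at a hydrogen atom, in the first reaction none does; both start from two molecules and end as one; the two are paired because their electronic barriers lie within 5.0 kcal/mol, their heavy atoms within three, they share no molecule and are not of one class.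

All barriers here stand at ωB97M-V/def2-TZVP on geometries from B3LYP-D3(BJ)/def2-SVP in the gas phase; each barrier is counted from the separated molecules. A frequency calculation at B3LYP-D3(BJ)/def2-SVP gives the zero-point and thermal terms; the temperature is 298.15 K.

The first reaction's barrier in kcal/mol: electronic energy 76.0; with zero-point energy 76.0; enthalpy 75.1; free energy (harmonic, 1 atm) 89.3; free energy (low modes after Grimme, 1 M) 87.3.

From electronic energy to free energy, the second reaction's barrier in kcal/mol reads 80.8 (electronic energy), 79.7 (zero-point energy added), 78.9 (enthalpy), 88.9 (free energy, harmonic, 1 atm), 87.2 (free energy, low modes after Grimme, 1 M).

From 1 atm to 1 M both free-energy barriers fall by 1.9 kcal/mol at 298.15 K (RT ln 24.46): in each reaction two molecules become one saddle point. What is left of the last step once the standard state is set aside, about -0.1 in the first reaction and about +0.1 kcal/mol in the second, is the low modes' treatment after Grimme.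

In electronic energy the second reaction's barrier is the higher by 4.8 kcal/mol; in free energy (low modes after Grimme, 1 M) the two lie within 1.0 kcal/mol of each other: the gap has closed to within that mark. Zero-point energy gives +1.1, the step to enthalpy -0.1, the step to free energy +4.2 and the last step -0.3 kcal/mol to the first reaction's barrier less the second's: in sum +4.9 kcal/mol, from -4.8 kcal/mol in electronic energy to +0.1 kcal/mol in free energy (low modes after Grimme, 1 M); a plus raises the first reaction's barrier against the second's. The largest of the four parts is that of the step to free energy; that step leads in 42 of every 100 pairs of this kind (a hydrogen at the changing bonds in one reaction alone; both from two molecules to one) chosen as this one is, computed alike, in which one step leads at all. From enthalpy to free energy (harmonic, 1 atm) the first reaction's barrier shifts by +14.2 and the second reaction's by +10.0 kcal/mol; 4.2 kcal/mol lies between the two steps, and the higher one is the first reaction's. The first reaction: translation +10.8, rotation +5.8, vibrations -2.4 kcal/mol: together the step of +14.2 kcal/mol from enthalpy to free energy (harmonic, 1 atm). Of the second reaction's step of +10.0 kcal/mol from enthalpy to free energy (harmonic, 1 atm), translation gives +10.1, rotation +2.8, the vibrations -2.9 kcal/mol. The gap between the two steps comes from the motion of whole molecules (translation and rotation): 3.7 kcal/mol; in the vibrations the two steps differ by no more than 0.5 kcal/mol; in 82 of 100 pairs of this kind in which this step leads the larger of the two differences comes from the motion of whole molecules. In this pair, as in 67 of 100 of its kind, the lower zero-point step is that of the reaction with a hydrogen among the atoms whose bonds form or break; here every pair of the kind is counted, whichever step leads, and only the two zero-point steps are compared.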